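Notes to self, starting with what's attached where. In the nitrile oxide `Br[C:2]#[N+:1][O-:4]`, bromine sits directly on C2, and C2 is triple-bonded to N1. N1 carries the formal plus charge, and O4, bonded to N1, carries the formal minus charge. In the partner `FC(F)(F)Oc1ccc([C:3]#[N:9])cc1`, the cyano group is C3 triple-bonded to N9, with C3 attached directly to a benzene ring. A trifluoromethoxy group stands on that ring, at the position opposite the cyano group.

The whole step as drawn: `Br[C:2]#[N+:1][O-:4].FC(F)(F)Oc1ccc([C:3]#[N:9])cc1>>FC(F)(F)Oc1ccc(-[c:3]2[o:4][n:1][c:2](Br)[n:9]2)cc1`.

As drawn, from left to right, this step is a 1,3-dipolar cycloaddition of a nitrile oxide to a nitrile.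

The left side has two separate molecules and the right side has one, `FC(F)(F)Oc1ccc(-[c:3]2[o:4][n:1][c:2](Br)[n:9]2)cc1`, which contains every atom of both partners. Its new feature is a ring of five atoms: C3, O4, N1, C2, N9, and back to C3. Two bonds form to close this ring. C2-N9 forms between the carbon of the nitrile oxide and the nitrogen of the cyano group. O4-C3 forms between the oxygen of the nitrile oxide and the carbon of the cyano group. No drawn connection between two atoms is gone. C2-N1 is triple on the left and double in the ring as drawn, and N9-C3 makes that same change from triple to double. The formal charges on N1 and O4 are absent from the product, which is drawn neutral at every atom. None of the five ring atoms carries a hydrogen.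

By reaction energy is meant the difference between the separate, relaxed molecules of the two sides; both levels are run on one set of geometries, from B3LYP-D3(BJ)/def2-SVP; electronic energies in the gas phase are used throughout. This step's reaction energy reads -63.1 kcal/mol at M06-2X/def2-TZVP and -67.2 kcal/mol at ωB97M-V/def2-TZVP: a shift of -4.1 kcal/mol. Over 66 counted steps of this class, the shift has a median of -3.9 kcal/mol, eight of ten from -4.5 kcal/mol to -2.7 kcal/mol; among those counted, this step lies inside that span. With a further step of this class in hand, take 3.9 kcal/mol off its reaction energy at M06-2X/def2-TZVP to estimate the one at ωB97M-V/def2-TZVP, usually to within 1.2 kcal/mol (how far that span reaches from its median); the margin tells how well the one level can stand in for the other in this class, not how accurate either is. This step by the rule: -63.1 kcal/mol less 3.9 kcal/mol comes to -67.0 kcal/mol; the calculation at ωB97M-V/def2-TZVP has -67.2 kcal/mol, 0.2 kcal/mol away, inside the margin.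

How often such an estimate holds was counted on some computed cases of the class; for further cases it may hold less often.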